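`CC#CC[C@@H]1[NH:5][CH2:1]1`

How high is the barrier when H1 passes from C1 to N5 in `CC#CC[C@@H]1[NH:5][CH2:1]1>>CC#CC[C@@H]1[NH2+:5][CH-:1]1`?

N5-H1 has to be made and C1-H1 has to be broken, and these are the two bonds that change. A hydrogen-nitrogen bond forms and a carbon-hydrogen bond breaks: this pattern the step shares with the other members of its class, steps that start from one molecule, all from two public data sets, all recomputed at one level. The class takes in which changing bonds share an atom and leaves out all else in a structure; in size the members go up to 9 non-hydrogen atoms.

Let us take the reactant atom by atom. It is an aziridine, a neutral three-membered ring of one nitrogen and two carbons. N5 is the ring nitrogen; it has three bonds, carries one hydrogen and has no formal charge. C1 is a ring methylene carbon with two hydrogens, and H1 is one of them. C1 is bonded directly to N5 and to the third ring atom, an unlabelled carbon that carries one hydrogen and is a stereocentre. That carbon also bears the one substituent on the ring, a chain of four carbons: a methylene group attached to the ring, then a carbon-carbon triple bond, then a terminal methyl group.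

In the product, the new bond N5-H1 gives N5 two hydrogens and a formal positive charge. With C1-H1 lost, C1 has one hydrogen and a formal negative charge. The two opposite charges stand on neighbouring ring atoms, and the molecule as a whole is neutral.

B3LYP-D3(BJ)/def2-SVP for energies, geometries and harmonic frequencies alike, an ideal gas at 298.15 K and 1 atm; in this class one molecule passes through the saddle point, and barriers count from the minimum at the reactant end of the path. From electronic to Gibbs free energy a barrier adds three changes: zero-point energy, thermal enthalpy, and entropy times minus the temperature. This step's barrier goes from 76.9 kcal/mol in electronic energy to 73.0 kcal/mol in free energy: by -3.9 kcal/mol. The entropy term alone comes to -0.4 kcal/mol: a single molecule keeps its translation and nearly all its rotation on the way to the saddle point. The class is counted over 197 steps: their median correction is -3.7 kcal/mol, and four in five of them fall between -4.4 kcal/mol and -3.0 kcal/mol; the step told here lies inside that range. To estimate a further step of this class, take 3.7 kcal/mol off its electronic barrier and expect to be within 0.7 kcal/mol, as for at least four in five counted steps. For this step the median correction gives 73.2 kcal/mol, the computed barrier 73.0 kcal/mol: a gap of 0.2 kcal/mol, inside the margin.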